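`C[C@:9]12C(CO)=[CH:4][C@H:10]([N:6]=[N:5]1)[N:1]=[N:3]2`

A methyl group sits on C9 and a hydrogen on C10; I read that straight off `C[C@:9]12C(CO)=[CH:4][C@H:10]([N:6]=[N:5]1)[N:1]=[N:3]2>>C[c:9]1c(CO)[cH:4][cH:10][n:6][n:5]1.[N:1]#[N:3]`. The carbon beside C9 bears the hydroxymethyl group. That carbon is double-bonded to C4, and C4 is bonded to C10. C9 also holds N3 and N5. C10 also holds N1 and N6. N5 and N6 are double-bonded to each other. N1 and N3 are double-bonded too. C9 and C10 are the bridgeheads.

I commit to the bonds now. Two bonds must break: C9-N3 and N1-C10. N1 and N3 then leave as `N#N`. What stays behind is `Cc1nnccc1CO`, a ring of six atoms.

The step drawn here, read from left to right, is a retro-Diels-Alder loss of dinitrogen from the bicyclic adduct of an azine and an alkyne.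

From the structures alone, the forecaster reasoned that the driving force would be large. The forecaster thought the breaking bonds would already be weak next to an azo group. It concluded that the transition state should be early. The forecaster also guessed a figure for the barrier. It reasoned that cleavage at the methyl-bearing C9 would be better stabilised, so C9-N3 should lengthen ahead of N1-C10. The forecaster pictured both cleavages as coupled through one reorganisation of the pi bonds, and it expected a single stage with no intermediate.

Now I walk the path, one question at a time. I fix my terms: unless the sentence names something else, read every energy as electronic energy at B3LYP-D3(BJ)/def2-SVP in the gas phase and every barrier as measured from the minimum at the reactant end of the path. Also, by bond order is meant the Wiberg bond order in the IAO basis, by charge the IAO charge.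

I put my eye on C9-N3 and N1-C10. 2% of the way along the stretch of the path in which the bonds change, the electronic energy at B3LYP-D3(BJ)/def2-SVP in the gas phase lies 0.4 kcal/mol above the minimum at the reactant end of the path; C9-N3 measures 1.59 Å (bond order 0.83), N1-C10 measures 1.57 Å (0.85).

Where does the transition state lie? The transition state comes at 14% of the stretch of the path in which the bonds change.

How high is the barrier? The calculation gives a barrier of 2.0 kcal/mol above the minimum at the reactant end of the path, in electronic energy at ωB97M-V/def2-TZVP//B3LYP-D3(BJ)/def2-SVP in the gas phase. The path's own figure is a barrier of 1.1 kcal/mol above the minimum at the reactant end of the path, in electronic energy at B3LYP-D3(BJ)/def2-SVP in the gas phase. The blind forecast of 21.0 kcal/mol for the barrier in electronic energy above the minimum at the reactant end of the path at B3LYP-D3(BJ)/def2-SVP in the gas phase lies 19.9 kcal/mol over the calculated value.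

The blind forecast that the transition state would be early holds: judged by how far the bond changes have come at the transition state, 22% on average (under 40% early, over 60% late), the transition state is early; the per cent of the stretch says where it lies on the way, which is another measure.

Do C9-N3 and N1-C10 change one after the other? The blind forecast that C9-N3 would change before N1-C10 along the path does not hold: along the path C9-N3 and N1-C10 change together. C9-N3 and N1-C10 are about equally far along at the transition state. C9-N3 has made half of its change by 33% of the stretch of the path in which the bonds change, and N1-C10 has made half of its change by 33% of that stretch.

On the count of stages: the blind forecast that the path would run in one stage holds: the path has a single stage.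

Now back to C9-N3 and N1-C10. 100% of the way along the stretch of the path in which the bonds change, the electronic energy at B3LYP-D3(BJ)/def2-SVP in the gas phase lies 45.0 kcal/mol below the minimum at the reactant end of the path; C9-N3 measures 2.43 Å (bond order 0.05), N1-C10 measures 2.47 Å (0.05). The point at 100% of that stretch is not the path's end: its energy stands 17.7 kcal/mol above the minimum at the product end of the path. The step comes with a reaction energy that comes to -62.7 kcal/mol between the minima at the two ends of the path, in electronic energy at B3LYP-D3(BJ)/def2-SVP in the gas phase.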